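What is going on in this step, and what can I say about its barrier?

Look at the groups on the reacting atoms of the step as drawn, `N/[CH:8]=[N:2]/[CH2:6][OH:4]>>N[CH:8]([N:2]=[CH2:6])[OH:4]`: an amino group and one hydrogen sit on C8, and a hydroxyl group, with its oxygen O4, and two hydrogens sit on C6. The steps of its class are taken from two public data sets and computed anew: those in which the same pattern of bonds between the same elements forms, breaks and changes in order.

The reactant is an open chain of five heavy atoms: the amino nitrogen, C8, N2, C6 and O4. Its one double bond joins C8 to N2, and a single bond joins N2 to C6. N2 bears no hydrogen. The amino nitrogen carries no label because its bond to C8 stays as it is, and the change is confined to the four atoms C8, N2, C6 and O4.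

Now read across the arrow. The hydroxyl group leaves C6 and arrives on C8, the carbon on the other side of N2, and O4 keeps its hydrogen throughout. The C6-O4 bond breaks. The C8-O4 bond forms. C8-N2 drops to a single bond, and C6-N2 rises to a double bond. All of this happens in the same step, and no hydrogen changes its atom. At the saddle point the reacting atoms C8, N2, C6 and O4 form a ring of four atoms. New in the product are the C8-O4 bond and the methylene end at C6, joined to N2 by the double bond, and C8 now bears the amino group, the hydroxyl group, one hydrogen and N2.

On geometries from B3LYP-D3(BJ)/def2-SVP throughout: electronic energies in the gas phase, with barriers from the minimum at the reactant end of the path. Between B3LYP/def2-SVP and B3LYP-D3(BJ)/def2-SVP this step's barrier moves by -0.9 kcal/mol: from 59.8 kcal/mol to 58.9 kcal/mol. In its class, 72 steps computed alike, the same change comes to -0.7 kcal/mol in the median and to between -1.3 kcal/mol and -0.2 kcal/mol in eight of ten: this step lies inside that span. In eight of ten or more of these steps the class's median, added to the barrier at B3LYP/def2-SVP, gave the barrier at B3LYP-D3(BJ)/def2-SVP to within 0.6 kcal/mol: on a next step of the class computed alike allow for that much. For this step the sum is 59.1 kcal/mol and the barrier at B3LYP-D3(BJ)/def2-SVP 58.9 kcal/mol: 0.2 kcal/mol apart, within the allowance; without the median added the miss is 0.9 kcal/mol; this step is one of the 72 steps counted.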